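I start with what is drawn. One partner is `C=CC[N+:4](=[CH2:2])[O-:1]`. N4 carries a formal positive charge, O1 a formal negative one, and C2 is a methylene end joined to N4 by a double bond. N4 also holds an allyl group, which stays as it is on both sides of the arrow. The other partner is `COC[C:6]#[CH:5]`. C5 is the end of the alkyne that bears the hydrogen. C6 is the inner alkyne carbon, and it bears a methoxymethyl group.

Now the product, `C=CC[N:4]1[CH2:2][CH:5]=[C:6](COC)[O:1]1`. I walk round its ring: N4, C2, C5, C6, O1, and home to N4. That is a ring of five atoms as drawn. I commit to the bond list. C2-C5 forms. O1-C6 forms. C2-N4 drops to a single bond. The triple bond of the alkyne is drawn as a double bond in the product. The charges on N4 and O1 are gone in the drawing. The methoxymethyl group ends up on the ring carbon next to O1, and C5 keeps its hydrogen.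

What is open? How many stages does the path have? Where on it does the transition state lie? How high is the barrier? Where do C2-C5 and O1-C6 each reach the midpoint of their change?

I settle the language. For the bonds, bond orders are Wiberg bond orders in the IAO basis. For the energies, unless something else is named, an energy here is an electronic energy at B3LYP-D3(BJ)/def2-SVP in the gas phase, and a barrier is counted from the complex of the two partners.

On the number of stages, the path runs in one stage. Good, I have one saddle point to find, and the reacting atoms form a ring of five atoms there.

I enter the path at the reactant end and look at the two gaps, from the methylene carbon to the alkyne end and from the oxygen to the inner alkyne carbon. The calculation finds that at 3% of the stretch of the path in which the bonds change the electronic energy at B3LYP-D3(BJ)/def2-SVP in the gas phase is 5.0 kcal/mol above the complex of the two partners, with C2-C5 at 2.65 Å (bond order 0.07), O1-C6 at 2.50 Å (0.06).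

Next I look for the top. I keep my eyes on the same two gaps. In the computed path, at 38% of that stretch the energy is 12.2 kcal/mol, with C2-C5 at 2.15 Å (bond order 0.36), O1-C6 at 2.18 Å (0.27). As for its position, judged by how far the bond changes have come, the transition state is early.

That gives the height. The climb comes out as a 12.2 kcal/mol barrier in electronic energy above the complex of the two partners at B3LYP-D3(BJ)/def2-SVP in the gas phase. A single point on the same geometry yields a 15.9 kcal/mol barrier in electronic energy above the complex of the two partners at ωB97M-V/def2-TZVP//B3LYP-D3(BJ)/def2-SVP in the gas phase.

Now the midpoints of the two new bonds, each taken by itself. C2-C5 is half changed at 47% of the stretch of the path in which the bonds change. O1-C6 is half changed at 59% of that stretch.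

What remains is the product end. There I look at whether the two gaps have become ordinary ring bonds and where the energy stands. Computed, at 99% of the stretch of the path in which the bonds change the electronic energy at B3LYP-D3(BJ)/def2-SVP in the gas phase is 34.4 kcal/mol below the complex of the two partners, with C2-C5 at 1.54 Å (bond order 0.99), O1-C6 at 1.46 Å (0.97).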